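Look at what sits where in the drawing: `CO[C:5](=O)[C@:1]1(C)[CH:9]=[CH:2][CH:4]=[C:6]1C(F)F>>CO[C:5](=O)[C@H:9]1[C:1](C)=[C:6](C(F)F)[CH:4]=[CH:2]1`. The ring has five carbons. C1 carries a methyl group and the ester group, joined through its carbonyl carbon C5. One neighbour of C1, C6, carries the difluoromethyl group; the other neighbour, C9, carries a hydrogen. As drawn, C5-C1 breaks and C5-C9 forms, C1-C6 and C2-C4 each rise to a double bond, and C9-C2 and C4-C6 each drop to a single bond.

As drawn, from left to right, this step is a [1,5]-sigmatropic shift of an acyl group around a cyclopentadiene ring.

From these structures one would expect the carbonyl carbon to suit this move. The forecaster reasoned that its empty orbital could reach the ring in the transition state, and that the barrier would come out under that of a plain alkyl group. The forecaster judged that the difluoromethyl group would matter little, since the ester would move toward C9 and away from it. It thought the methyl group on C1 would ease the departure of the ester a little. The forecaster pictured methyl and difluoromethyl both ending up on the new double bond. It reasoned that losing the quaternary centre and gaining substitution on the diene should make the product the more stable isomer.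

How high is the climb? Unless something else is named, an energy here is an electronic energy at ωB97M-V/def2-TZVP on geometries from B3LYP-D3(BJ)/def2-SVP in the gas phase, and a barrier is counted from the reactant at its lowest located minimum. On that footing, the step costs a barrier of 30.7 kcal/mol in electronic energy above the reactant at its lowest located minimum at ωB97M-V/def2-TZVP//B3LYP-D3(BJ)/def2-SVP in the gas phase. The blind forecast of 27.0 kcal/mol for the barrier in electronic energy above the reactant at its lowest located minimum at ωB97M-V/def2-TZVP//B3LYP-D3(BJ)/def2-SVP in the gas phase came out 3.7 kcal/mol too low.

That is the bare number. The first correction leaves a barrier of 29.2 kcal/mol in electronic energy with zero-point energy above the reactant at its lowest located minimum at ωB97M-V/def2-TZVP//B3LYP-D3(BJ)/def2-SVP in the gas phase. The enthalpy of activation is the heat content of the saddle point minus that of the reactant, with zero-point and thermal energy included in both. The calculation then has a barrier of 29.1 kcal/mol in enthalpy above the reactant at its lowest located minimum at ωB97M-V/def2-TZVP//B3LYP-D3(BJ)/def2-SVP in the gas phase. Next stands a barrier of 29.6 kcal/mol in free energy (harmonic, 1 atm) above the reactant at its lowest located minimum at ωB97M-V/def2-TZVP//B3LYP-D3(BJ)/def2-SVP in the gas phase. The treatment of the low modes leaves a barrier of 29.3 kcal/mol in free energy (low modes after Grimme, 1 atm) above the reactant at its lowest located minimum at ωB97M-V/def2-TZVP//B3LYP-D3(BJ)/def2-SVP in the gas phase. The change of standard state leaves a barrier of 29.3 kcal/mol in free energy (low modes after Grimme, 1 M) above the reactant at its lowest located minimum at ωB97M-V/def2-TZVP//B3LYP-D3(BJ)/def2-SVP in the gas phase.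

Now hold the structures fixed and change the method. With the saddle point and the minima on both sides kept as optimised at B3LYP-D3(BJ)/def2-SVP, the barrier in electronic energy above the reactant at its lowest located minimum in the gas phase comes to 29.6 kcal/mol at B3LYP-D3(BJ)/def2-SVP, 29.3 kcal/mol at M06-2X/6-311+G(d,p), 27.2 kcal/mol at PBE0-D3(BJ)/def2-TZVP, 30.7 kcal/mol at ωB97X-D/def2-SVP and 30.7 kcal/mol at ωB97M-V/def2-TZVP.

Last come the solvent models. Going from the gas phase to the SMD (solvation model based on density) continuum model of toluene at B3LYP-D3(BJ)/def2-SVP, in electronic energy, moves the barrier, counted from the reactant at its lowest located minimum, by 0.3 kcal/mol, which counts as about the same. With the other solvent, going from the gas phase to the SMD (solvation model based on density) continuum model of acetonitrile at B3LYP-D3(BJ)/def2-SVP, in electronic energy, moves the barrier, counted from the reactant at its lowest located minimum, by 0.3 kcal/mol, which counts as about the same.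

That leaves the far side of the saddle point. The step closes with a reaction energy of -1.3 kcal/mol in electronic energy between the minima at the two ends of the path at ωB97M-V/def2-TZVP//B3LYP-D3(BJ)/def2-SVP in the gas phase. The blind forecast of -4.0 kcal/mol for the reaction energy in electronic energy between the separate, relaxed molecules of the two sides at ωB97M-V/def2-TZVP//B3LYP-D3(BJ)/def2-SVP in the gas phase came out 4.4 kcal/mol too low.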